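Six members, one group changed at one carbon: what else changes from member to member along with the barrier?

Let us put one member on the board and leave it there: `C[C:1](=[O:6])[C:4](c1cccnc1)=[C:10]=[O:3].C[C:8]#[CH:7]>>C[c:1]1[o:6][c:8](C)[cH:7][c:10](=[O:3])[c:4]1-c1cccnc1`. On the left stands `C[C:1](=[O:6])[C:4](=[C:10]=[O:3])c1cccnc1`, a ketene with an acetyl group on C4. C1 carries a methyl group and O6, C4 joins C1 to C10, and C10 carries O3. Its partner is the alkyne `[CH:7]#[C:8]C`, shared by all six members, with the methyl group on C8 and the hydrogen on C7. Two bonds form, O6-C8 and C10-C7, and none breaks as drawn. Walk round from C1 and we pass O6, C8, C7, C10 and C4, and then we are back at C1. The product, `C[c:8]1[cH:7][c:10](=[O:3])[c:4](-c2cccnc2)[c:1](C)[o:6]1`, holds a ring of six atoms, five carbons and one oxygen. The two methyl groups end up on C1 and C8, on either side of O6, and O3 stays on C10.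

The one thing that differs is the group on C4. That carbon belongs to neither new bond. It stands between C1, the carbon that carries O6, and C10, one of the two carbons of the C10-C7 bond.

The six groups fall into two sets of three. Three are pyridyl rings, bonded to C4 through a ring carbon, and they differ in the place of the ring nitrogen. In the 3-pyridyl member, one carbon stands between the nitrogen and the carbon attached to C4. In the 4-pyridyl member, `C[C:1](=[O:6])[C:4](=[C:10]=[O:3])c1ccncc1`, two carbons stand between them on either way round the ring. In the 2-pyridyl member, `C[C:1](=[O:6])[C:4](=[C:10]=[O:3])c1ccccn1`, the nitrogen is bonded directly to that carbon. The other three groups reach C4 through a carbon with four single bonds. In the dimethoxymethyl member, `COC(OC)C(=C=O)C(C)=O`, that carbon bears two methoxy groups. The cyclopentyl member, `CC(=O)C(=C=O)C1CCCC1`, carries a ring of five carbons. The isobutyl member, `CC(=O)C(=C=O)CC(C)C`, has a methylene group with a branch one atom out.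

Three questions go on the board. How high is each barrier? How far have the two new bonds come at the saddle point? And what happens to the reaction energy from member to member?

We begin with one convention for the energies: the level is ωB97M-V/def2-TZVP//B3LYP-D3(BJ)/def2-SVP in the gas phase and the energies are given in electronic energy, unless something else is named; a barrier is counted from the separated molecules. In the calculation, the lowest barriers in electronic energy above the separated molecules at ωB97M-V/def2-TZVP//B3LYP-D3(BJ)/def2-SVP in the gas phase in the series are about the same: 19.8 kcal/mol for the 4-pyridyl member, 20.4 kcal/mol for the 3-pyridyl member and 20.8 kcal/mol for the dimethoxymethyl member. Now the cyclopentyl and isobutyl members: the barrier in electronic energy above the separated molecules at ωB97M-V/def2-TZVP//B3LYP-D3(BJ)/def2-SVP in the gas phase for the cyclopentyl member, 22.8 kcal/mol, and that for the isobutyl member, 22.1 kcal/mol, are about the same. The remaining structure on the board comes in at a 23.3 kcal/mol barrier in electronic energy above the separated molecules at ωB97M-V/def2-TZVP//B3LYP-D3(BJ)/def2-SVP in the gas phase for the 2-pyridyl member. Across the six we note a range of 3.5 kcal/mol between the lowest and the highest value of the barrier in electronic energy above the separated molecules at ωB97M-V/def2-TZVP//B3LYP-D3(BJ)/def2-SVP in the gas phase in the series.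

Where on the path does the saddle point stand, and how far has each new bond come there? We need a scale for that: bond orders are Wiberg bond orders in the IAO basis, at B3LYP-D3(BJ)/def2-SVP. The transition state is early in all six members. We look at the pyridyl structure on the board: O6-C8 has covered 9% of the way to its product bond order at the transition state of the 3-pyridyl member, and C10-C7 has covered 36% of the way to its product bond order. Is that particular to a pyridyl ring? For one of the other set, O6-C8 has covered 11% of the way to its product bond order at the transition state of the isobutyl member, and C10-C7 has covered 36% of the way to its product bond order.

How evenly do the bonds change in each member? The computed structures have a synchronicity of 0.41 at the transition state of the 3-pyridyl member, a synchronicity of 0.43 at the transition state of the dimethoxymethyl member and a synchronicity of 0.39 at the transition state of the 4-pyridyl member. The other three come with a synchronicity of 0.46 at the transition state of the cyclopentyl member, a synchronicity of 0.45 at the transition state of the isobutyl member and a synchronicity of 0.38 at the transition state of the 2-pyridyl member.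

A length next: how wide is the O6-C8 gap at the saddle point? The optimised structures have an O6-C8 distance of 2.37 Å at the transition state of the 3-pyridyl member, an O6-C8 distance of 2.37 Å at the transition state of the dimethoxymethyl member and an O6-C8 distance of 2.38 Å at the transition state of the 4-pyridyl member. For the remaining three we write down an O6-C8 distance of 2.34 Å at the transition state of the cyclopentyl member, an O6-C8 distance of 2.34 Å at the transition state of the isobutyl member and an O6-C8 distance of 2.38 Å at the transition state of the 2-pyridyl member.

From the saddle point we turn to the two sides of the equation, one member at a time. The calculation arrives at a reaction energy of -60.5 kcal/mol in electronic energy between the separate, relaxed molecules of the two sides at ωB97M-V/def2-TZVP//B3LYP-D3(BJ)/def2-SVP in the gas phase for the 3-pyridyl member. Beside it we write a reaction energy of -59.5 kcal/mol in electronic energy between the separate, relaxed molecules of the two sides at ωB97M-V/def2-TZVP//B3LYP-D3(BJ)/def2-SVP in the gas phase for the dimethoxymethyl member. The third entry is a reaction energy of -60.0 kcal/mol in electronic energy between the separate, relaxed molecules of the two sides at ωB97M-V/def2-TZVP//B3LYP-D3(BJ)/def2-SVP in the gas phase for the 4-pyridyl member. Next stands a reaction energy of -59.0 kcal/mol in electronic energy between the separate, relaxed molecules of the two sides at ωB97M-V/def2-TZVP//B3LYP-D3(BJ)/def2-SVP in the gas phase for the cyclopentyl member. Then comes a reaction energy of -59.8 kcal/mol in electronic energy between the separate, relaxed molecules of the two sides at ωB97M-V/def2-TZVP//B3LYP-D3(BJ)/def2-SVP in the gas phase for the isobutyl member. The remaining pyridyl ring gives a reaction energy of -56.5 kcal/mol in electronic energy between the separate, relaxed molecules of the two sides at ωB97M-V/def2-TZVP//B3LYP-D3(BJ)/def2-SVP in the gas phase for the 2-pyridyl member.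

Does the reaction energy go along with the barrier here?

Among the six members, in every pair that differs in both, the lower barrier in electronic energy above the separated molecules at ωB97M-V/def2-TZVP//B3LYP-D3(BJ)/def2-SVP in the gas phase goes with the lower reaction energy between the separate, relaxed molecules of the two sides; in five further pairs the barrier differs though the reaction energy does not.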